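`N/C=[N:8]/[N:6]=[CH2:7]`

Three atoms, N6, C7 and N8, make up the ring of reacting atoms at the saddle point. In the reactant `N/C=[N:8]/[N:6]=[CH2:7]` these atoms lie in a chain: the methylene carbon C7 is drawn with a double bond to N6, N6 carries a single bond to N8, and N8 is drawn with a double bond to the carbon that bears the amino group. C7 and N8 share no bond at this stage. In the product `[NH2+]=C[N:8]1[N-:6][CH2:7]1` the bond C7-N8 forms, so a ring of two nitrogen atoms and one carbon atom is closed, and C7-N6 drops to a single bond, as does the bond between N8 and the carbon outside the ring. The drawn product places a negative formal charge on N6 and a positive formal charge on the nitrogen outside the ring, which is now drawn with a double bond to its carbon. The whole step reads `N/C=[N:8]/[N:6]=[CH2:7]>>[NH2+]=C[N:8]1[N-:6][CH2:7]1`.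

The saddle point and the minima on both sides of it were optimised at B3LYP-D3(BJ)/def2-SVP, and every other level enters as a single point on those structures. Two questions are open. How high is the climb from the open chain to the saddle point? How does that height move when the level is changed while the structures are kept?

A convention comes before any energy: what follows is electronic energy at B3LYP-D3(BJ)/def2-SVP in the gas phase wherever nothing else is named, with each barrier counted from the minimum at the reactant end of the path. For the geometry's own level the calculation gives a barrier in electronic energy above the minimum at the reactant end of the path at B3LYP-D3(BJ)/def2-SVP in the gas phase that comes to 67.8 kcal/mol. With the dispersion term left out, the calculation gives a barrier in electronic energy above the minimum at the reactant end of the path at B3LYP/def2-SVP//B3LYP-D3(BJ)/def2-SVP in the gas phase that comes to 67.7 kcal/mol. The next level in the series yields a barrier in electronic energy above the minimum at the reactant end of the path at M06-2X/def2-TZVP//B3LYP-D3(BJ)/def2-SVP in the gas phase that comes to 68.8 kcal/mol. The final level of the series yields a barrier in electronic energy above the minimum at the reactant end of the path at ωB97M-V/def2-TZVP//B3LYP-D3(BJ)/def2-SVP in the gas phase that comes to 69.5 kcal/mol.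

What separates the two minima in energy? The calculation gives a 51.5 kcal/mol reaction energy in electronic energy between the minima at the two ends of the path at B3LYP-D3(BJ)/def2-SVP in the gas phase. The same level stripped of its dispersion term gives a 51.7 kcal/mol reaction energy in electronic energy between the minima at the two ends of the path at B3LYP/def2-SVP//B3LYP-D3(BJ)/def2-SVP in the gas phase. Then come a 50.2 kcal/mol reaction energy in electronic energy between the minima at the two ends of the path at M06-2X/def2-TZVP//B3LYP-D3(BJ)/def2-SVP in the gas phase and a 53.7 kcal/mol reaction energy in electronic energy between the minima at the two ends of the path at ωB97M-V/def2-TZVP//B3LYP-D3(BJ)/def2-SVP in the gas phase.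

The shifts of the barrier against the geometry's own level remain. According to the calculation, at B3LYP-D3(BJ)/def2-SVP, in electronic energy, the D3(BJ) dispersion term moves the barrier, counted from the minimum at the reactant end of the path, by 0.1 kcal/mol, which counts as about the same. For the final level of the series the calculation finds that, set against B3LYP-D3(BJ)/def2-SVP, ωB97M-V/def2-TZVP//B3LYP-D3(BJ)/def2-SVP raises the barrier, counted from the minimum at the reactant end of the path, by 1.7 kcal/mol, both in electronic energy in the gas phase.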